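`c1ccc([C:2]#[N+:1][S-:6])cc1.Fc1ccccc1[CH:8]=[CH2:3]`

What does one group on C8 do to the barrier of this ring closure?

I start from the drawing: `c1ccc([C:2]#[N+:1][S-:6])cc1.Fc1ccccc1[CH:8]=[CH2:3]>>Fc1ccccc1[C@@H:8]1[S:6][N:1]=[C:2](c2ccccc2)[CH2:3]1`. The reagent `[S-:6][N+:1]#[C:2]c1ccccc1` is a chain of three heavy atoms: C2, N1 and S6. C2 carries a phenyl ring, N1 carries the positive formal charge and S6 the negative one. The alkene brings C3 and C8. Two bonds form: C2-C3 and S6-C8. C3-C8 drops to a single bond. C2-N1 is drawn triple on the left and double on the right. The product holds a five-membered ring of three carbons, one nitrogen and one sulfur.

Now the one change. In one member the alkene is `[CH2:3]=[CH:8]c1ccccc1F`, with a 2-fluorophenyl group on C8. The fluorine stands on the ring carbon next to the one attached to C8. In the other member the alkene is `[CH2:3]=[CH:8]C1CC1`, with a cyclopropyl group on C8. C3 stays a methylene end in both. The varied group therefore sits directly on an atom that gains a bond.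

That leaves me three questions. How high is the barrier in each member? How far have the new bonds come at the transition state? Where does the step end?

I take the barrier now. What follows is electronic energy at ωB97M-V/def2-TZVP on geometries from B3LYP-D3(BJ)/def2-SVP in the gas phase, with each barrier counted from the separated molecules, wherever nothing else is named. In the calculation, from the cyclopropyl member to the 2-fluorophenyl member the barrier in electronic energy above the separated molecules at ωB97M-V/def2-TZVP//B3LYP-D3(BJ)/def2-SVP in the gas phase goes down by 2.0 kcal/mol, from 9.6 kcal/mol to 7.6 kcal/mol.

On to the saddle point of each member. I look at S6-C8, the bond on the carbon that carries the group. How long is it, and how far has it come? Then C2-C3, the bond at the methylene end, one atom away from the group's carbon. I ask the same of it. By bond order is meant the Wiberg bond order in the IAO basis, at B3LYP-D3(BJ)/def2-SVP. For the place on the path, the transition state is early in both members. Setting the two optimised structures side by side, the two members are about the same in the C2-C3 distance, the S6-C8 distance, the share of its change in bond order that C2-C3 has made and the share of its change in bond order that S6-C8 has made, all at the transition state.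

Where does the step end? Each member arrives at its ring, and the reaction energy in electronic energy between the separate, relaxed molecules of the two sides at ωB97M-V/def2-TZVP//B3LYP-D3(BJ)/def2-SVP in the gas phase for the cyclopropyl member, -52.0 kcal/mol, and that for the 2-fluorophenyl member, -51.0 kcal/mol, are about the same.

I end with the barrier once more. The barrier in electronic energy above the separated molecules at B3LYP-D3(BJ)/def2-SVP in the gas phase for the 2-fluorophenyl member, 2.4 kcal/mol, is lower than that for the cyclopropyl member, 4.6 kcal/mol.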